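`C=[CH:2]/[N:5]=[C:9](/C)[N:4](C)O`

Three bonds carry this step: N4-C2 forms, while C2-N5 breaks and N4-C9 breaks. The starting material is `C=[CH:2]/[N:5]=[C:9](/C)[N:4](C)O`. In it the vinyl carbon C2 hangs on the imine nitrogen N5, N5 is doubly bonded to C9, and C9 holds a methyl group and the nitrogen N4, which bears its own methyl group and a hydroxyl group. The vinyl group has to leave N5 and land on N4. What remains of the middle, C9 with its methyl group and N5, departs as `C[C:9]#[N:5]`, and the drawn C9-N5 double bond becomes a triple bond there. The other product is `C=[CH:2][N:4](C)O`. At the saddle point the reacting atoms C2, N5, C9 and N4 form a ring of four atoms.

The saddle point and the minima on both sides of it were optimised at B3LYP-D3(BJ)/def2-SVP; the other levels are single points on those structures. Two questions are open for anyone who wants to quote a barrier for this extrusion. How high is the climb to the four-membered ring? And how does the number differ with the level named beside it?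

One convention comes ahead of any energy: barriers are counted from the minimum at the reactant end of the path; unless something else is named they are given in electronic energy, in the gas phase, at B3LYP-D3(BJ)/def2-SVP.

The shifts are told ahead of the barriers. For the second level, going from B3LYP-D3(BJ)/def2-SVP to B3LYP/def2-SVP//B3LYP-D3(BJ)/def2-SVP, in electronic energy in the gas phase, moves the barrier, counted from the minimum at the reactant end of the path, by 0.9 kcal/mol, which counts as about the same. For the third level, going from B3LYP-D3(BJ)/def2-SVP to M06-2X/def2-TZVP//B3LYP-D3(BJ)/def2-SVP, in electronic energy in the gas phase, lowers the barrier, counted from the minimum at the reactant end of the path, by 3.7 kcal/mol.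

Now the barriers themselves, in the same order of levels. In the calculation, the barrier in electronic energy above the minimum at the reactant end of the path in the gas phase, always with the saddle point and the minima on both sides as optimised at B3LYP-D3(BJ)/def2-SVP, comes to 70.0 kcal/mol at B3LYP-D3(BJ)/def2-SVP, 70.9 kcal/mol at B3LYP/def2-SVP and 66.3 kcal/mol at M06-2X/def2-TZVP.

The reaction energies stand apart from the climb. For the geometry's own level the computed result is a reaction energy of 6.7 kcal/mol in electronic energy between the minima at the two ends of the path at B3LYP-D3(BJ)/def2-SVP in the gas phase. The single points of the second level yield a reaction energy of 5.5 kcal/mol in electronic energy between the minima at the two ends of the path at B3LYP/def2-SVP//B3LYP-D3(BJ)/def2-SVP in the gas phase. The remaining level has a reaction energy of 0.2 kcal/mol in electronic energy between the minima at the two ends of the path at M06-2X/def2-TZVP//B3LYP-D3(BJ)/def2-SVP in the gas phase.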